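`C[C:5](C)=[C:8]=O.C[C:2]1=[CH:4]C1`

Two bonds have to be made in this step, C5-C2 and C8-C4, and no bond is broken outright. The whole change is written as `C[C:5](C)=[C:8]=O.C[C:2]1=[CH:4]C1>>C[C:5]1(C)[C:8](=O)[C@@H:4]2C[C@:2]12C`. In the ketene `C[C:5](C)=[C:8]=O` the carbon C5 carries two methyl groups and is doubly bonded to C8, which in turn is doubly bonded to oxygen. In the cyclopropene `C[C:2]1=[CH:4]C1` the ring double bond joins C2, which bears a methyl group, to C4, which bears a hydrogen. As the new bonds close, C5-C8 drops to a single bond, and C4-C2 drops to a single bond as well. The carbonyl group on C8 is kept. The product `C[C:5]1(C)[C:8](=O)[C@@H:4]2C[C@@:2]21C` is bicyclic: a four-membered ring built from C5, C8, C4 and C2 shares the edge between C4 and C2 with the three-membered ring that the cyclopropene brought along. The methyl-bearing carbon C2 ends up next to the dimethyl-substituted C5, and C4 next to the carbonyl carbon C8.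

What the drawn structures leave open is the energetics. How high does the saddle point lie above the two separated molecules? How far does that number depend on the level at which it is evaluated? The saddle point and the minima on either side of it were optimised at one level only, and every other level enters as a single-point energy on those geometries. The convention for what follows is this: the level is B3LYP-D3(BJ)/def2-SVP in the gas phase and the energies are given in electronic energy, unless something else is named; a barrier is counted from the separated molecules.

At the geometry's own level the calculation finds a barrier of 11.8 kcal/mol in electronic energy above the separated molecules at B3LYP-D3(BJ)/def2-SVP in the gas phase. The accompanying thermochemistry is a reaction energy in electronic energy between the separate, relaxed molecules of the two sides at B3LYP-D3(BJ)/def2-SVP in the gas phase that comes to -53.4 kcal/mol.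

The nearest relative by name is the level that leaves out the dispersion correction. Here the single points yield a barrier of 18.5 kcal/mol in electronic energy above the separated molecules at B3LYP/def2-SVP//B3LYP-D3(BJ)/def2-SVP in the gas phase. On the role of that correction, at B3LYP-D3(BJ)/def2-SVP, in electronic energy, the D3(BJ) dispersion term lowers the barrier, counted from the separated molecules, by 6.6 kcal/mol.

Next in line is a change of basis set alone, which leads to a barrier of 14.4 kcal/mol in electronic energy above the separated molecules at B3LYP-D3(BJ)/def2-TZVP//B3LYP-D3(BJ)/def2-SVP in the gas phase. In terms of the difference, set against B3LYP-D3(BJ)/def2-SVP, B3LYP-D3(BJ)/def2-TZVP//B3LYP-D3(BJ)/def2-SVP raises the barrier, counted from the separated molecules, by 2.6 kcal/mol, both in electronic energy in the gas phase. For the reaction as a whole this level returns a reaction energy in electronic energy between the separate, relaxed molecules of the two sides at B3LYP-D3(BJ)/def2-TZVP//B3LYP-D3(BJ)/def2-SVP in the gas phase that comes to -47.3 kcal/mol.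

A different level with the same triple-zeta basis set comes next, and it puts the saddle point at a barrier of 11.2 kcal/mol in electronic energy above the separated molecules at PBE0-D3(BJ)/def2-TZVP//B3LYP-D3(BJ)/def2-SVP in the gas phase. As for the comparison, set against B3LYP-D3(BJ)/def2-SVP, PBE0-D3(BJ)/def2-TZVP//B3LYP-D3(BJ)/def2-SVP moves the barrier, counted from the separated molecules, by 0.7 kcal/mol, which counts as about the same, both in electronic energy in the gas phase.

The final level in the set keeps the basis set of the optimisation. For it, set against B3LYP-D3(BJ)/def2-SVP, ωB97X-D/def2-SVP//B3LYP-D3(BJ)/def2-SVP raises the barrier, counted from the separated molecules, by 3.2 kcal/mol, both in electronic energy in the gas phase. Outside that comparison, ωB97M-V/def2-TZVP, which benchmarks usually find more accurate, gives this step a reaction energy of -55.3 kcal/mol on the same geometries.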